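Which bonds have to be broken and which made in `COC[C:4]1=[C:3](C)[C@H:1]2[N:10]=[N:6][C@:8]1(C)[N:9]=[N:11]2>>COC[c:4]1[c:8](C)[n:6][n:10][cH:1][c:3]1C.[N:11]#[N:9]`?

The step drawn here, read from left to right, is a retro-Diels-Alder loss of dinitrogen from the bicyclic adduct of an azine and an alkyne.

Two bonds break: C8-N9 and N11-C1. No bond forms between atoms that are unbonded in the reactant, and every other change falls on bonds already drawn.

What is the reactant? It is a bicycle with C1 and C8 as bridgeheads. Three bridges of two atoms each join them: the carbon pair C3 and C4, the nitrogen pair N6 and N10, and the nitrogen pair N9 and N11. A double bond links the two atoms of each bridge.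

What sits at the reacting atoms? C1 carries a hydrogen and C8 a methyl group. On the carbon bridge, C3 carries a methyl group and C4 a methoxymethyl group.

What is new in the products? N9 and N11 leave as dinitrogen, and N9-N11 rises to a triple bond. The other six bridge and bridgehead atoms make up a single six-membered ring, in the sequence C1, C3, C4, C8, N6, N10. In it, C8-N6, C8-C4, C1-N10 and C1-C3 gain double-bond character, while N10-N6 and C4-C3 lose double-bond character. C1 is now a ring carbon bearing a hydrogen, and C8 a ring carbon bearing a methyl group.

In this class one molecule passes through the saddle point; level, geometries and harmonic frequencies: B3LYP-D3(BJ)/def2-SVP; an ideal gas, 298.15 K, 1 atm; barriers count from the reactant at its lowest located minimum. Three terms lead from the electronic barrier to the free energy of activation: zero-point energy, thermal enthalpy, and minus the temperature times the entropy, each as a change. The correction of -1.1 kcal/mol carries this step's electronic barrier, 2.7 kcal/mol, to the barrier in free energy, 1.6 kcal/mol. By itself the entropy term is -0.2 kcal/mol: on one molecule's way to the saddle point, translation and nearly all rotation stay as they were. 53 steps counted for the class: a median correction of -0.8 kcal/mol, four in five between -1.0 kcal/mol and -0.7 kcal/mol; this step's correction lies under that range. The rule to carry over: electronic barrier less 0.8 kcal/mol gives the barrier in free energy, within 0.2 kcal/mol for at least four in five counted steps. For this step the median correction gives 1.9 kcal/mol, the computed barrier 1.6 kcal/mol: a gap of 0.3 kcal/mol, outside the margin.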